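`COC[N+:2]([BH3-:3])=[CH2:1]>>COC[N:2]([BH2:3])[CH3:1]`

`COc1ccc([N+:2]([BH3-:3])=[CH2:1])cc1>>COc1ccc([N:2]([BH2:3])[CH3:1])cc1`

The two reactions shown share their class: either one, taken from left to right as drawn, is a hydride shift from boron to carbon in the Lewis adduct of a borane and an imine.

Both reactions have the same reacting atoms, and the labels mean the same thing in each. In the methoxymethyl member and the 4-methoxyphenyl member alike, the left-hand side is one molecule: N2 is double-bonded to the methylene carbon C1 and single-bonded to B3, which carries three hydrogens, H3 among them. N2 bears a positive formal charge and B3 a negative one. The right-hand side is again one molecule, with no formal charges: C1 is a methyl carbon and B3 carries two hydrogens. H3-C1 is the new bond, B3-H3 is lost, and C1-N2 drops to a single bond.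

One group differs between the two reactions, the third substituent on N2. In the methoxymethyl member it is a methylene carbon carrying a methoxy group. In the 4-methoxyphenyl member it is a benzene ring carrying a methoxy group. In each member, on each side, this group is attached directly to N2, an atom whose bonds change. Its methoxy oxygen stands off the reacting atoms: two bonds from N2 in the methoxymethyl member, and on the ring carbon opposite the one bonded to N2 in the 4-methoxyphenyl member.

Two reaction energies within 1.0 kcal/mol of each other are too close to call; otherwise the more negative one is named as the lower; neither the kind of energy nor the level changes: each number is an electronic reaction energy at B3LYP-D3(BJ)/def2-SVP; in the solvent model no structure is relaxed again: reactants and products stand as optimised in the gas phase; a reaction energy is, for both members, the difference between the reactant and the product, each at its lowest located minimum, left-hand side subtracted from right-hand side.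

The reaction energies in the gas phase are -31.5 kcal/mol (the methoxymethyl member) and -30.4 kcal/mol (the 4-methoxyphenyl member): a difference of 1.1 kcal/mol, and the methoxymethyl member lies lower.

Taken in a conductor-like polarizable continuum model of acetonitrile, the reaction energy is -25.2 kcal/mol in the methoxymethyl member's case and -24.4 kcal/mol in the 4-methoxyphenyl member's; with a difference of 0.8 kcal/mol no lower member is named.

Run the 4-methoxyphenyl member's reaction forwards and the methoxymethyl member's backwards, on paper: the energy of that exchange is the 4-methoxyphenyl member's reaction energy less the methoxymethyl member's.

Putting the conductor-like model of acetonitrile in place of the gas phase shifts the methoxymethyl member's reaction energy by +6.3 kcal/mol and the 4-methoxyphenyl member's by +6.0 kcal/mol; the difference between the two changes by 0.3 kcal/mol, from +1.1 kcal/mol to +0.8 kcal/mol.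

In this class, where 130 pairs of 95 reactions are counted, a pair's difference changes by a median of 0.6 kcal/mol, against 5.9 kcal/mol for a reaction energy alone, both as sizes; in eight pairs out of ten the change is 1.0 kcal/mol or less; a lower member is named in the gas phase in 86 pairs; in the conductor-like model of acetonitrile that member stays lower in 75, gives way in none, and the call is too close in 11; this pair was itself counted for the class.

Given a further pair from this class, take the difference in the conductor-like model of acetonitrile to be its value in the gas phase: within 1.0 kcal/mol of that value eight times out of ten; the lower member stays the lower in 75 of 86 pairs that can be ranked; single reaction energies are shifted at least twice as much, 5.9 kcal/mol against 0.6 kcal/mol in the median; what is measured is the change of medium, not the error of the continuum model.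

The rule, applied to this pair, misses by 0.3 kcal/mol, within the 1.0 kcal/mol allowed; in the gas phase the lower reaction energy belongs to the methoxymethyl member; in the conductor-like model of acetonitrile the call is too close.

How often such an estimate holds was counted on some computed cases of the class; for further cases it may hold less often.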